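What lay before the forecaster was a pair of drawn structures, the list of bonds that change, and the level and medium of the calculation; no energy, no geometry and no bond order was available to it. The step is `C[N:9]=[CH2:7].[H]/N=[CH:2]\[NH2:1]>>[H]/N=[CH:2]\[N:9](C)[CH2:7][NH2:1]`, and partner A is `[CH2:7]=[N:9]C`, which bears C7 and N9, and partner B is `[H]/N=[CH:2]\[NH2:1]`, which bears N1 and C2. As drawn, C7-N1 forms, N9-C2 forms, and N1-C2 breaks. No hydrogen atom changes its place, and the imino nitrogen of partner B keeps its position in the product. The reacting atoms C7, N9, C2 and N1 make up a ring of four atoms at the transition state.

From these structures the forecaster reasoned toward two lengths, a barrier and a position on the path. The forecaster thought that C2 would be electrophilic, since the neighbouring imino nitrogen could take up electron density as N1 departs. It reasoned that the attack of N9 on C2 should be the driving motion and should run somewhat ahead. N1 was expected to become a good donor toward C7 only once it had loosened from C2. The forecaster concluded that N9-C2 should be the shorter of the two new contacts at the transition state and that C7-N1 should be the longer. For the barrier, the forecaster argued that a four-membered arrangement breaking a sigma bond with no acid or base assistance should be costly, well above ordinary nucleophilic additions. It thought that the support the imino group gives C2 and the nucleophilicity of N9 would bring the cost down somewhat. The forecaster judged the thermochemistry to be roughly balanced, on the mistaken premise that the same kinds of carbon-nitrogen bond stand on both sides; in fact the C7-N9 pi bond is traded for an extra sigma bond. The transition state was expected to sit in the middle of the path.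

The geometry comes first. The optimised saddle point, characterised by a single imaginary frequency of 484i cm-1, shows a C7-N1 distance of 1.64 Å at the transition state, against a C7-N1 distance of 1.46 Å at the product end of the path. The blind forecast of 1.95 Å for C7-N1 at the transition state came out 0.31 Å too long. The second new contact is found with an N9-C2 distance of 2.01 Å, while the finished bond has an N9-C2 distance of 1.38 Å at the product end of the path. On this contact, the blind forecast of 1.75 Å for N9-C2 at the transition state came out 0.26 Å too short. Set side by side, C7-N1 at the transition state, 1.64 Å, is shorter than N9-C2, 2.01 Å. The bond that is given up goes from an N1-C2 distance of 1.37 Å at the reactant end of the path to an N1-C2 distance of 1.58 Å at the transition state.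

Lengths alone do not say how far each bond has come, and for that a convention is needed: by bond order is meant the Wiberg bond order in the IAO basis, by charge the IAO charge, at B3LYP-D3(BJ)/def2-SVP. On this scale C7-N1 stands at 71% of its change in bond order at the transition state, and N9-C2 stands at 32% of its change in bond order. The blind forecast that N9-C2 would run ahead and be the shorter new contact does not hold. For the breaking bond, N1-C2 stands at 34% of its change in bond order. The sequence along the path is given for two pairs of bonds: along the path C7-N1 changes before N1-C2, and along the path N9-C2 and N1-C2 change together. The expectation that N1 would become a good donor toward C7 only once it had loosened from C2 does not hold either. The whole change is one event, in that the path has a single stage. The flow of charge between the two molecules is also resolved: partner B has given up 0.18 e of charge at the transition state. The frontier orbitals of the separated molecules can be set beside this, where the gap from the HOMO of partner B to the LUMO of partner A at B3LYP-D3(BJ)/def2-SVP, 6.3 eV, is smaller than the gap from the HOMO of partner A to the LUMO of partner B at B3LYP-D3(BJ)/def2-SVP, 7.9 eV.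

The averaged measure is that on average the three forming and breaking bonds stand at 46% of their change in bond order at the transition state. As to where the saddle point lies, the blind forecast that the transition state would be central holds: the transition state is central.

There remains the energy, with its convention stated once: unless something else is named, an energy here is an electronic energy at ωB97M-V/def2-TZVP on geometries from B3LYP-D3(BJ)/def2-SVP in the gas phase, and a barrier is counted from the separated molecules. The climb to the four-membered saddle point comes out as a barrier of 52.0 kcal/mol in electronic energy above the separated molecules at ωB97M-V/def2-TZVP//B3LYP-D3(BJ)/def2-SVP in the gas phase. The blind forecast of 39.0 kcal/mol for the barrier in electronic energy above the separated molecules at ωB97M-V/def2-TZVP//B3LYP-D3(BJ)/def2-SVP in the gas phase came out 13.0 kcal/mol too low.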